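The bonds to be made and broken carry their atom labels in the reaction as drawn: `N#C[C:11]1=[C:8](C#N)[C@@:1]2(C3CC3)[CH:10]=[CH:4][C@@H:7]1[CH2:5][CH2:9]2>>N#C[c:11]1[c:8](C#N)[c:1](C2CC2)[cH:10][cH:4][cH:7]1.[CH2:5]=[CH2:9]`. As drawn, from left to right, this step is a retro-Diels-Alder loss of an alkene from a bicyclooctadiene to an arene.

The reactant is a single molecule of three six-membered rings that share two bridgehead carbons, C1 and C7. Three bridges run between these two atoms. One bridge is C8 and C11, joined by a double bond, each carrying a cyano group. Another is C10 and C4, also joined by a double bond, each carrying one hydrogen. The remaining bridge is C9 and C5, two methylene carbons joined by a single bond. C9 is bonded to C1, and C5 is bonded to C7. C1 carries a cyclopropyl group, and C7 carries one hydrogen. C8 and C10 are the neighbours of C1 in the two unsaturated bridges, and C11 and C4 are the neighbours of C7.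

Two bonds break: C1-C9 and C7-C5. These are the two links of the methylene bridge to the bridgeheads. No atom takes on a new neighbour. C5-C9 rises to a double bond, and C5 and C9 leave as ethene. C1-C8, C1-C10, C11-C7 and C7-C4 each gain double-bond character. Those four bonds, with C8-C11 and C4-C10, make up the new benzene ring. In that ring C1 bears the cyclopropyl group, C8 and C11 bear the cyano groups, and C7, C4 and C10 each bear one hydrogen.

Gas phase, electronic energies, barriers from the reactant at its lowest located minimum; the geometries come from B3LYP-D3(BJ)/def2-SVP. From M06-2X/def2-TZVP to ωB97M-V/def2-TZVP this step's barrier goes from 31.4 kcal/mol to 34.7 kcal/mol: by +3.3 kcal/mol. Among the 112 steps of its class computed alike the median move is +3.2 kcal/mol; between +2.9 kcal/mol and +3.5 kcal/mol lie eight of ten: this step lies inside that span. The barrier at M06-2X/def2-TZVP with the class's median added came within 0.3 kcal/mol of the barrier at ωB97M-V/def2-TZVP in eight of ten or more of these steps: allow for as much on a next step of the class. For this step the sum is 34.6 kcal/mol and the barrier at ωB97M-V/def2-TZVP 34.7 kcal/mol: 0.1 kcal/mol apart, within the allowance; with nothing added the two barriers lie 3.3 kcal/mol apart; this step is one of the 112 steps counted.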